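`Fc1ccc([C@H:6]2[CH:2]=[CH:8][S:9]2)cc1>>Fc1ccc(/[CH:6]=[CH:2]/[CH:8]=[S:9])cc1`

`CC(C)O[C@H:6]1[CH:2]=[CH:8][S:9]1>>CC(C)O/[CH:6]=[CH:2]/[CH:8]=[S:9]`

The two reactions shown share their class: either one, taken from left to right as drawn, is a four-electron ring opening of a 2H-thiete.

The single change between the two structures is the group on C6: a 4-fluorophenyl ring in the 4-fluorophenyl member, an isopropoxy group in the isopropoxy member. On the left-hand side of each reaction stands a four-membered ring of one sulfur atom and three carbon atoms. Within this ring, S9 is bonded to C6 and to C8, C8 is double-bonded to C2, and C2 is bonded to C6, which bears the group and one hydrogen. On the right-hand side stands an open chain that runs from C6 through C2 and C8 to S9. In both members the S9-C6 bond is gone, so the ring is open. C2-C6 rises to a double bond, S9-C8 rises to a double bond, and C8-C2 drops to a single bond. The group stands directly on C6 on both sides, an atom whose bonds change. In the 4-fluorophenyl member the atom bonded to C6 is a ring carbon, and the fluorine stands further off, para to that carbon. In the isopropoxy member the atom bonded to C6 is oxygen, and the isopropyl carbons stand further off.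

Reactants and products keep the structures optimised at B3LYP-D3(BJ)/def2-SVP, where their harmonic frequencies are computed as well; both reaction energies are defined alike: the difference between the reactant and the product, each at its lowest located minimum, with the left-hand side subtracted; lower means further towards the negative; at 1.0 kcal/mol or less apart, two reaction energies are too close to call; only the kind of energy changes; level and medium stay B3LYP-D3(BJ)/def2-SVP and the gas phase; in the free energies the temperature is 298.15 K and each molecule is an ideal gas at 1 atm. In electronic energy, -14.7 kcal/mol is computed as the reaction energy of the 4-fluorophenyl member, -17.6 kcal/mol as that of the isopropoxy member; the isopropoxy member's reaction energy is the lower of the two, by 2.9 kcal/mol. The reaction energies in free energy are -15.1 kcal/mol (the 4-fluorophenyl member) and -17.5 kcal/mol (the isopropoxy member): a difference of 2.4 kcal/mol, and the isopropoxy member lies lower. The difference, the isopropoxy member's reaction energy less the 4-fluorophenyl member's, is what a formal exchange would cost or give: the isopropoxy member's reaction forwards together with the 4-fluorophenyl member's backwards. From electronic energy to free energy, -0.4 kcal/mol is the shift of the 4-fluorophenyl member's reaction energy and +0.1 kcal/mol that of the isopropoxy member's; with its sign, the difference is -2.9 kcal/mol before and -2.4 kcal/mol after the change, 0.5 kcal/mol apart. From 31 reactions of this class 35 pairs were formed and counted: signs aside, the median is 0.4 kcal/mol for a reaction energy's shift and 0.3 kcal/mol for a difference's change, and 0.7 kcal/mol bounds the change in eight pairs out of ten; a lower member can be named in electronic energy in 26 pairs: in free energy the same member is lower in 26, the other in none, and the call is too close in none; this pair was itself counted. In the case of one more pair from this class, no correction is applied: the difference in electronic energy is taken over in free energy, and eight times out of ten that misses by 0.7 kcal/mol or less; the ranking is kept in 26 of 26 ranked pairs; for a single reaction energy the median shift is 0.4 kcal/mol, above the difference's 0.3 kcal/mol yet under two times that; what is measured is the change of the kind of energy, not the error of the harmonic treatment. Held against that rule, this pair's difference changes by 0.5 kcal/mol, within the rule's 0.7 kcal/mol; in electronic energy as in free energy, the lower reaction energy belongs to the isopropoxy member.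

How often such an estimate holds was counted on some computed cases of the class; for further cases it may hold less often.

B3LYP-D3(BJ)/def2-SVP puts the electronic reaction energies too low: on the same geometries ωB97M-V/def2-TZVP gives -7.1 kcal/mol for the 4-fluorophenyl member and -11.2 kcal/mol for the isopropoxy member.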